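Question: for the ring closure `[H]/[N:1]=[CH:2]/[C:9](O)=C(\N)O>>[H]/[O+]=C(/N)[C@:9]1(O)[NH:1][CH-:2]1`, what did a forecast made from the structures alone say about the barrier, the forming bond and the place of the saddle point, and what does the calculation give for each?

The forecaster could see the two drawn structures, the list of bonds that change, the level of theory and the medium. It could see no energy, no length, no bond order and no charge from the calculation.

What the drawings say comes first. The reactant `[H]/[N:1]=[CH:2]/[C:9](O)=C(\N)O` is an open chain in which the imine nitrogen N1 is doubly bonded to C2, and C2 is joined to C9. C9 bears a hydroxyl group and is doubly bonded to a carbon that carries an amino group and a second hydroxyl group. In the product `[H]/[O+]=C(/N)[C@@:9]1(O)[CH-:2][NH:1]1` the atoms N1, C2 and C9 make up a three-membered ring. C9-N1 forms, and as drawn no bond breaks. The product is drawn with a negative formal charge on C2 and a positive formal charge on the oxygen of the side chain.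

The forecaster mistakenly reasoned that the lone pair on nitrogen would become the new bond; as drawn, N1 keeps its lone pair and the new bond comes from the carbon-carbon π electrons. It wrongly thought that the electrons of the carbon-carbon double bond would be pushed toward the remote oxygen, which in fact donates a lone pair and becomes positive; it also thought that the imine electrons would stay on C2. The forecaster judged that such a separation of charge should be poorly compensated without a surrounding medium. It argued that the neighbouring groups could offer only partial help. The forecaster concluded that the step should cost much energy, so it expected a transition state close to the product. It inferred that the forming bond should then be only somewhat stretched beyond its final length. The barrier was expected to carry the energy cost of the product and the loss of conjugation in the chain.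

Now the calculation, beginning with geometry. The optimised saddle point, where the reacting atoms form a ring of three atoms, has C9-N1 measuring 1.76 Å at the transition state. On this distance, the forecast of 1.75 Å for C9-N1 is 0.01 Å shorter than the calculated value and counts as a hit. For reference, the ring bond ends as C9-N1 measuring 1.46 Å at the product end of the path.

The energies need a convention: barriers are counted from the minimum at the reactant end of the path; unless something else is named they are given in electronic energy, in the gas phase, at ωB97M-V/def2-TZVP//B3LYP-D3(BJ)/def2-SVP. The product minimum lies at a reaction energy of 73.5 kcal/mol in electronic energy between the minima at the two ends of the path at ωB97M-V/def2-TZVP//B3LYP-D3(BJ)/def2-SVP in the gas phase. The climb to the saddle point comes out as a barrier of 83.5 kcal/mol in electronic energy above the minimum at the reactant end of the path at ωB97M-V/def2-TZVP//B3LYP-D3(BJ)/def2-SVP in the gas phase. The blind forecast of 50.0 kcal/mol for the barrier in electronic energy above the minimum at the reactant end of the path at ωB97M-V/def2-TZVP//B3LYP-D3(BJ)/def2-SVP in the gas phase lies 33.5 kcal/mol under the calculated value.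

The remaining question is how far the bonds have come at the top of the path. A note on definitions: bond orders are Wiberg bond orders in the IAO basis and charges are IAO charges, at B3LYP-D3(BJ)/def2-SVP. The computed saddle point shows C9-N1 with a bond order of 0.53 at the transition state, C2-N1 with a bond order of 1.34 and C9-C2 with a bond order of 0.98. In terms of progress, C9-N1 has made 55% of its change in bond order. As for the course of the path, the path has a single stage. Concerning the place of the saddle point along it, the blind forecast that the transition state would be late does not hold: the saddle point is central.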